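Which groups sit on the reacting atoms and next to them? The reaction as drawn is `C[CH:1]=[N+:8]=[N-:4].C[C:5]1=[CH:3]C1>>C[C@@H:1]1[N:8]=[N:4][C@@:5]2(C)C[C@@H:3]12`. As drawn, from left to right, this step is a 1,3-dipolar cycloaddition of a diazo compound to an alkene.

What are the two molecules? On the left stands diazoethane, `C[CH:1]=[N+:8]=[N-:4]`. Its carbon C1 carries a methyl group and one hydrogen and is double-bonded to N8, which bears the formal positive charge. N8 is double-bonded in turn to the terminal nitrogen N4, which bears the formal negative charge. The second molecule is methylcyclopropene, `C[C:5]1=[CH:3]C1`, a ring of three carbons. C3 and C5 are its two alkene carbons. C5 carries a methyl group, C3 carries one hydrogen, and the third ring member, a methylene carbon, is bonded to both of them.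

Which atoms are joined? Two bonds form. C1-C3 forms between the two carbons that each carry a hydrogen. N4-C5 forms between the terminal nitrogen and the ring carbon that carries the methyl group.

What becomes of the bonds already there? C1-N8 drops to a single bond. C3-C5 drops to a single bond. N8-N4 is drawn double on both sides of the arrow. The formal charges on N8 and N4 are absent from the product as drawn.

What is new in the product? In `C[C@@H:1]1[N:8]=[N:4][C@@:5]2(C)C[C@@H:3]12`, C1, N8, N4, C5 and C3 make up a new ring of five atoms, which shares C3-C5 with the ring of three carbons. C1, C3 and C5 are drawn as three stereocentres.

Both barriers are electronic energies in the gas phase, counted from the separated molecules, on geometries from B3LYP-D3(BJ)/def2-SVP. This step's barrier reads 6.4 kcal/mol at B3LYP-D3(BJ)/def2-SVP and 9.6 kcal/mol at ωB97M-V/def2-TZVP, a move by +3.2 kcal/mol. Among the 633 steps of its class computed alike the median move is +4.0 kcal/mol; between +3.2 kcal/mol and +5.8 kcal/mol lie eight of ten: this step lies at the lower edge of that span. For a next step of this class computed alike: add the class's median to the barrier at B3LYP-D3(BJ)/def2-SVP and allow for 1.8 kcal/mol: so near the sum came to the barrier at ωB97M-V/def2-TZVP in eight of ten or more of these steps. Held against this step: the sum, 10.4 kcal/mol, lies 0.8 kcal/mol from the barrier at ωB97M-V/def2-TZVP, 9.6 kcal/mol: inside the allowance.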